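`CCO[C:9](=O)[CH-:6][N+:5](C)(C)[CH2:2][CH:1]=[CH2:7]>>CCO[C:9](=O)[C@H:6]([CH2:7][CH:1]=[CH2:2])[N:5](C)C`

`CN(C)[C:9](=O)[CH-:6][N+:5](C)(C)[CH2:2][CH:1]=[CH2:7]>>CN(C)[C:9](=O)[C@H:6]([CH2:7][CH:1]=[CH2:2])[N:5](C)C`

The pair shown is made of two reactions of a single class: each time, from left to right as drawn, a [2,3]-sigmatropic rearrangement of an allylic sulfonium or ammonium ylide.

The ethoxycarbonyl member and the dimethylcarbamoyl member share one frame: a nitrogen, N5, with two methyl groups, and a carbon, C6, with one hydrogen, and the three-carbon allyl unit of C2, C1 and C7. On each left-hand side stands an allylic ammonium ylide, with a formal positive charge on N5 and a formal negative charge on C6; the allyl unit is attached to N5 through C2. On each right-hand side stands an uncharged tertiary amine, in which C6 is a stereocentre drawn with one configuration and carries the allyl unit through C7. The bond C7-C6 is new on the right-hand side, and C2-N5 is gone. C7-C1 drops to a single bond, and C1-C2 rises to a double bond, with C2 as the terminal methylene carbon. The one group that is changed stands on C6: an ethoxycarbonyl group in the ethoxycarbonyl member, a dimethylcarbamoyl group in the dimethylcarbamoyl member. Its carbonyl carbon, C9, is bonded directly to C6 on both sides, so the group sits on an atom whose bonds change. C9 bears an ethoxy oxygen in the one group and a dimethylamino nitrogen in the other.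

In the solvent model no structure is relaxed again: reactants and products stand as optimised in the gas phase; which member has the lower, that is the more negative, reaction energy is said only for differences above 1.0 kcal/mol; what is compared throughout is the electronic reaction energy at B3LYP-D3(BJ)/def2-SVP; right-hand side less left-hand side, taken between the reactant and the product, each at its lowest located minimum: that is either member's reaction energy.

In the gas phase the reaction energy of the ethoxycarbonyl member is -37.3 kcal/mol and that of the dimethylcarbamoyl member -40.1 kcal/mol; the difference comes to 2.8 kcal/mol, and the lower value belongs to the dimethylcarbamoyl member.

The ethoxycarbonyl member's reaction energy in a conductor-like polarizable continuum model of toluene amounts to -33.9 kcal/mol, the dimethylcarbamoyl member's to -37.7 kcal/mol: the dimethylcarbamoyl member is lower in reaction energy by 3.8 kcal/mol.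

Subtracting the ethoxycarbonyl member's reaction energy from the dimethylcarbamoyl member's gives the energy of a formal exchange: the dimethylcarbamoyl member's reaction forwards, the ethoxycarbonyl member's backwards.

On going from the gas phase to the conductor-like model of toluene the reaction energy of the ethoxycarbonyl member shifts by +3.4 kcal/mol, the one of the dimethylcarbamoyl member by +2.4 kcal/mol; the difference reads -2.8 kcal/mol in the gas phase and -3.8 kcal/mol in the conductor-like model of toluene and so changes by 1.0 kcal/mol.

From 41 reactions of this class 32 pairs were formed and counted: signs aside, the median is 0.7 kcal/mol for a reaction energy's shift and 0.3 kcal/mol for a difference's change, and 1.4 kcal/mol bounds the change in eight pairs out of ten; of 12 pairs with a lower member in the gas phase, that member is still the lower in the conductor-like model of toluene in 12, the other one in none, and the call is too close in none; the pairs counted for the class include this pair.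

On a further pair from this class, no correction is applied: the difference in the gas phase is taken over in the conductor-like model of toluene, and eight times out of ten that misses by 1.4 kcal/mol or less; of the 12 ranked pairs the ranking survives in 12; a difference changes by 0.3 kcal/mol in the median, a reaction energy on its own shifts by 0.7 kcal/mol: at least twice as much; what is measured is the change of medium, not the error of the continuum model.

In this pair the difference changes by 1.0 kcal/mol, within the rule's 1.4 kcal/mol; in the gas phase as in the conductor-like model of toluene, the lower reaction energy belongs to the dimethylcarbamoyl member.

How often such an estimate holds was counted on some computed cases of the class; for further cases it may hold less often.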